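`C[C@H:4]1[CH:1]=[C:7](C2CCC2)[CH2:8][S:6]1(=O)=O>>C/[CH:4]=[CH:1]/[C:7](C1CCC1)=[CH2:8].O=[S:6]=O`

`C[C@@H:4]1[CH:1]=[C:7](c2cccc([N+](=O)[O-])c2)[CH2:8][S:6]1(=O)=O>>C/[CH:4]=[CH:1]/[C:7](c1cccc([N+](=O)[O-])c1)=[CH2:8].O=[S:6]=O`

Each of the two reactions drawn here, read from left to right, is a cheletropic loss of sulfur dioxide from a 3-sulfolene to a diene.

What stays the same in both reactions: the reactant is a five-membered ring of one sulfur and four carbons, with one ring double bond and one methyl group on a ring carbon. Going round the ring, S6 carries two doubly bonded oxygens and is joined to C4 and C8. C4 bears the methyl group and one hydrogen and is joined to C1. C1 is double-bonded to C7, and C7 is joined to C8, a methylene carbon. The two bonds that break are C4-S6 and C8-S6, and S6 leaves with its two oxygens. In the carbon chain, C1-C7 drops to a single bond, while C4-C1 rises to a double bond and C7-C8 rises to a double bond.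

The one group that is changed sits on C7. In the cyclobutyl member the group is a saturated four-membered carbon ring. In the 3-nitrophenyl member it is a six-membered benzene ring with a nitro group meta to the point of attachment. Neither bond that breaks touches C7, but C7 is directly bonded to C8, which loses its bond to S6. The products are sulfur dioxide and a diene, its chain running C4, C1, C7, C8, with the methyl group on C4 and the changed group on C7.

Both levels are asked on one set of geometries, optimised at B3LYP-D3(BJ)/def2-SVP; no lower barrier is named where the two lie within 1.0 kcal/mol; the two barriers have one kind of zero: the reactant at its lowest located minimum; electronic energy and the gas phase hold for every barrier here.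

At B3LYP-D3(BJ)/def2-SVP the barrier is 19.7 kcal/mol for the cyclobutyl member and 19.0 kcal/mol for the 3-nitrophenyl member; with 0.7 kcal/mol between the two, the barriers are too close to call.

The barriers at B3LYP-D3(BJ)/def2-TZVP are 25.0 kcal/mol for the cyclobutyl member and 23.0 kcal/mol for the 3-nitrophenyl member; between the two lies a gap of 2.0 kcal/mol, the 3-nitrophenyl member being the lower.

From B3LYP-D3(BJ)/def2-SVP to B3LYP-D3(BJ)/def2-TZVP the cyclobutyl member's barrier moves by +5.3 kcal/mol and the 3-nitrophenyl member's by +4.0 kcal/mol; the gap between the two, counted as the 3-nitrophenyl member's barrier less the cyclobutyl member's, changes from -0.7 kcal/mol to -2.0 kcal/mol, by 1.3 kcal/mol.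

Among 397 counted pairs that 293 reactions of the class form, 5.1 kcal/mol is the median size of a barrier's move and 0.5 kcal/mol that of a gap's; eight of ten gaps move by 1.2 kcal/mol or less; where the gap is called at B3LYP-D3(BJ)/def2-SVP, in 225 pairs, the order holds at B3LYP-D3(BJ)/def2-TZVP in 183, turns in none and is too close to call in 42; this pair is one of those counted.

If a further pair of this class is in question, take the gap at B3LYP-D3(BJ)/def2-SVP as the estimate of the gap at B3LYP-D3(BJ)/def2-TZVP, usually to within 1.2 kcal/mol; the barriers themselves move at least twice as far: 5.1 kcal/mol in the median against 0.5 kcal/mol; the 1.2 kcal/mol comes from the spread of the gaps' moves and holds nothing of the error of either level.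

This pair's own move of the gap, 1.3 kcal/mol, lies beyond the 1.2 kcal/mol of eight in ten; at B3LYP-D3(BJ)/def2-SVP the two are too close to call; at B3LYP-D3(BJ)/def2-TZVP the 3-nitrophenyl member has the lower barrier.

How often such an estimate holds was counted on some computed cases of the class; for further cases it may hold less often.

On the same geometries the more reliable ωB97M-V/def2-TZVP gives barriers of 34.5 kcal/mol for the cyclobutyl member and 32.0 kcal/mol for the 3-nitrophenyl member.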